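In `NC(=O)[C-:8]=[N+:1]=[CH2:9]` the carbon C8 carries a formal negative charge and a primary amide group. Its other neighbour is N1, which carries a formal positive charge and is doubly bonded both to C8 and to the methylene carbon C9. The second molecule, `[H][H]`, is nothing but the bond Ha-Hb.

What has to change to reach `NC(=O)[CH2:8][N:1]=[CH2:9]`? Both hydrogen atoms end on the same carbon. C8-Ha forms, C8-Hb forms, and Ha-Hb breaks. C8-N1 drops to a single bond, and both formal charges are gone. The amide group stays as it was.

What do the reacting atoms look like at the saddle point? C8, Ha and Hb form a ring of three atoms there, one carbon facing the two ends of the hydrogen molecule.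

How high is the climb to that ring? The saddle point and the minima on both sides were optimised at B3LYP-D3(BJ)/def2-SVP, and a convention is needed here: energies are given in electronic energy at B3LYP-D3(BJ)/def2-SVP in the gas phase, unless something else is named, and a barrier is counted from the separated molecules. For the addition the calculation gives a barrier of 18.4 kcal/mol in electronic energy above the separated molecules at B3LYP-D3(BJ)/def2-SVP in the gas phase.

How does this number move when the same geometries are evaluated at another level? With the single points of one such level the calculation gives a barrier of 22.8 kcal/mol in electronic energy above the separated molecules at M06-2X/def2-TZVP//B3LYP-D3(BJ)/def2-SVP in the gas phase. Against the geometry's own level, in electronic energy in the gas phase, the change from B3LYP-D3(BJ)/def2-SVP to M06-2X/def2-TZVP//B3LYP-D3(BJ)/def2-SVP raises the barrier, counted from the separated molecules, by 4.4 kcal/mol.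

What does the remaining level say of the same saddle point? Here the calculation gives a barrier of 21.5 kcal/mol in electronic energy above the separated molecules at ωB97M-V/def2-TZVP//B3LYP-D3(BJ)/def2-SVP in the gas phase. Set beside the starting value, in electronic energy in the gas phase, the change from B3LYP-D3(BJ)/def2-SVP to ωB97M-V/def2-TZVP//B3LYP-D3(BJ)/def2-SVP raises the barrier, counted from the separated molecules, by 3.1 kcal/mol.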